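Which bonds change when this sultine gives up sulfur dioxide, and where does the step stand in its class? In `O=[S@:2]1[O:8][CH2:6][CH:7]=[CH:3][C@@H:4]1c1cccc(Cl)c1>>O=[S:2]=[O:8].Clc1cccc(/[CH:4]=[CH:3]\[CH:7]=[CH2:6])c1`, a meta-chlorophenyl group and a hydrogen sit on C4, and S2 carries a doubly bonded oxygen that has no label. The step drawn here, read from left to right, is a retro-hetero-Diels-Alder loss of sulfur dioxide from a sultine to a diene. The reactant `O=[S@:2]1[O:8][CH2:6][CH:7]=[CH:3][C@@H:4]1c1cccc(Cl)c1` is a six-membered ring of S2, O8, C6, C7, C3 and C4, with a double bond between C7 and C3. C6 is a methylene carbon bound to O8, and C4 and S2 are both drawn as stereocentres. Two molecules stand on the product side. One is sulfur dioxide `O=[S:2]=[O:8]`, in which S2 holds O8 and the unlabelled oxygen. The other is the diene `[CH2:6]=[CH:7]/[CH:3]=[CH:4]\c1cccc(Cl)c1`, a chain of C4, C3, C7 and C6 with the aryl group on C4 and a methylene end at C6. Two bonds break: C4-S2 and C6-O8. No new bond joins atoms that stood apart in the reactant. C4-C3 rises to a double bond, and C7-C6 rises to a double bond. C3-C7 drops to a single bond. O8-S2 rises to a double bond. Across C4-C3, the aryl group and C7 are drawn cis. The geometries come from B3LYP-D3(BJ)/def2-SVP and stay the same at both levels; a reaction energy is the difference between the separate, relaxed molecules of the two sides; the energies are electronic, in the gas phase. The reaction energy of this step is 10.2 kcal/mol at M06-2X/def2-TZVP, 8.6 kcal/mol at ωB97M-V/def2-TZVP; the shift is -1.6 kcal/mol. Over 326 counted steps of this class, the same change of level shifts the reaction energy by -2.0 kcal/mol in the median, by -2.5 kcal/mol to -1.1 kcal/mol in eight of ten; this step, one of those counted, lies inside that span. Given a further step of the class, take 2.0 kcal/mol off the value at M06-2X/def2-TZVP, and the result estimates its reaction energy at ωB97M-V/def2-TZVP, allowing 0.9 kcal/mol (how far the span above reaches from its median); what the margin covers is the shift's spread among the counted steps, not the error of either level. For this step the rule yields 10.2 kcal/mol less 2.0 kcal/mol, that is 8.2 kcal/mol, against 8.6 kcal/mol at ωB97M-V/def2-TZVP, 0.4 kcal/mol away, inside the margin.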